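`CC(C)C/[CH:1]=[CH:8]/[CH2:3][SiH:5](C)C>>CC(C)C[C@H:1]([CH:8]=[CH2:3])[SiH:5](C)C`

`C[SiH:5](C)[CH2:3]/[CH:8]=[CH:1]/c1ccccc1Cl>>C[SiH:5](C)[C@@H:1](c1ccccc1Cl)[CH:8]=[CH2:3]`

As drawn, from left to right, either reaction is a 1,3-silyl shift of an allylsilane.

The single change between the two structures is the group on C1: an isobutyl group in the isobutyl member, a 2-chlorophenyl group in the 2-chlorophenyl member. The isobutyl group is attached to C1 through its methylene carbon, the 2-chlorophenyl group through a ring carbon whose neighbour on the benzene ring carries chlorine. Each reactant has a silicon atom, Si5, bearing two methyl groups and one hydrogen; Si5 is bonded to the methylene carbon C3, C3 to C8, and C8 to C1 through a double bond. In both members the bond Si5-C1 forms and the bond Si5-C3 breaks. C8-C1 drops to a single bond, and C3-C8 rises to a double bond. The varied group stands directly on C1, an atom that gains a bond to silicon. Each product carries Si5 on C1, which also bears one hydrogen, the varied group and a vinyl group made of C8 and C3, with C3 as a methylene end. C1 is a stereocentre in both products, and each product is an isomer of its reactant.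

For either member a barrier is the height above the reactant at its lowest located minimum; a gap is called only where it is larger than 1.0 kcal/mol; the geometries come from B3LYP-D3(BJ)/def2-SVP for both kinds of energy, the harmonic frequencies from the same level; the barriers are told at B3LYP-D3(BJ)/def2-SVP, in the gas phase, all of them; for the free energies every molecule counts as an ideal gas at 1 atm and 298.15 K. In electronic energy one finds a barrier of 51.3 kcal/mol for the isobutyl member and of 46.4 kcal/mol for the 2-chlorophenyl member; between the two lies a gap of 4.9 kcal/mol, the 2-chlorophenyl member being the lower. In free energy the calculation gives 51.3 kcal/mol for the isobutyl member and 46.7 kcal/mol for the 2-chlorophenyl member: the two lie 4.6 kcal/mol apart, and the 2-chlorophenyl member has the lower barrier. Going from electronic energy to free energy, the barrier of the isobutyl member moves by 0.0 kcal/mol, that of the 2-chlorophenyl member by +0.3 kcal/mol; the gap between the two, counted as the 2-chlorophenyl member's barrier less the isobutyl member's, changes from -4.9 kcal/mol to -4.6 kcal/mol, by 0.3 kcal/mol. Over 245 counted pairs, made of 186 reactions of this class, by size, the median move is 0.4 kcal/mol for a barrier and 0.3 kcal/mol for a gap, and eight gaps of ten move by 0.6 kcal/mol or less; of the 158 pairs whose gap is called in electronic energy, the order is kept in free energy by 145, turned round by none and too close to call for 13; this pair is among those counted. With a further pair of the class in view, what the gap is in electronic energy serves as the estimate in free energy, and 0.6 kcal/mol is what eight of ten keep within; a barrier by itself moves by 0.4 kcal/mol in the median, more than a gap (0.3 kcal/mol) but less than twice as far; these numbers leave aside how near the harmonic treatment comes to the truth. With 0.3 kcal/mol, the move of this pair's gap lies within the 0.6 kcal/mol that eight of ten keep; the order of the two holds, with the 2-chlorophenyl member the lower in electronic energy as in free energy.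

How often such an estimate holds was counted on some computed cases of the class; for further cases it may hold less often.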